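`O=[N+]([O-])c1ccc([C:2]2=[C:5](Cl)[C@H:8]3CC[C@@H:1]2[C:4]3=[O:7])cc1`

The bonds that have to be made and broken, with C8-C4 and C1-C4 among them, are set out by their atom labels in the reaction `O=[N+]([O-])c1ccc([C:2]2=[C:5](Cl)[C@H:8]3CC[C@@H:1]2[C:4]3=[O:7])cc1>>[O+:7]#[C-:4].O=[N+]([O-])c1ccc([C:2]2=[CH:1]CC[CH:8]=[C:5]2Cl)cc1`. The step drawn here, read from left to right, is a cheletropic loss of carbon monoxide from a cyclic ketone to a diene.

The reactant `[O:7]=[C:4]1[C@H:1]2CC[C@@H:8]1[C:5](Cl)=[C:2]2c1ccc([N+](=O)[O-])cc1` is a bridged bicyclic ketone. Its carbonyl carbon C4 carries a double bond to O7 and has single bonds to two ring carbons, C8 and C1, so it forms a bridge of one atom between them. C8 and C1 are the bridgehead carbons; each bears one hydrogen, and both are drawn with a defined configuration. Two other bridges join them: C5 and C2, linked by a double bond, and a chain of two methylene groups. C5 is bonded to C8 and bears a chlorine atom. C2 is bonded to C1 and bears a para-nitrophenyl group. Two bonds break, C8-C4 and C1-C4, and no bond forms between atoms that were apart in the reactant. The other changes are changes of order between atoms already bonded to each other.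

One product is carbon monoxide `[C-:4]#[O+:7]`, where C4-O7 rises to a triple bond and C4 is bonded to O7 alone, with a formal negative charge on C4 and a formal positive charge on O7. The other is the diene `O=[N+]([O-])c1ccc([C:2]2=[CH:1]CC[CH:8]=[C:5]2Cl)cc1`, a single six-membered carbon ring with no bridge and no stereocentre. In it, C8-C5 rises to a double bond, C2-C1 rises to a double bond, and C5-C2 drops to a single bond. C8 and C1 each keep their hydrogen, C5 its chlorine and C2 its aryl group.

Geometries from B3LYP-D3(BJ)/def2-SVP; on them electronic energies in the gas phase, barriers from the reactant at its lowest located minimum. This step's barrier is 35.9 kcal/mol at M06-2X/def2-TZVP and 38.2 kcal/mol at ωB97M-V/def2-TZVP: it moves by +2.3 kcal/mol. For that change the class's median is +2.4 kcal/mol over 378 steps computed alike; eight of ten lie between +2.0 kcal/mol and +2.7 kcal/mol; this step lies inside that span. A next step of this class computed alike: its barrier at M06-2X/def2-TZVP plus the class's median, give or take 0.4 kcal/mol, is what to expect at ωB97M-V/def2-TZVP: it held in eight of ten or more of these steps. Tried on this step: 38.3 kcal/mol expected, 38.2 kcal/mol found at ωB97M-V/def2-TZVP: off by 0.1 kcal/mol, inside the allowance.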